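`CC(=O)[C:3]#[N+:8][O-:1].COC[C:5](c1ncco1)=[O:9]`

The ring of atoms in which the bonds change has five members, C3, N8, O1, C5 and O9, and all five can be read off the reaction as drawn: `CC(=O)[C:3]#[N+:8][O-:1].COC[C:5](c1ncco1)=[O:9]>>COC[C@@:5]1(c2ncco2)[O:1][N:8]=[C:3](C(C)=O)[O:9]1`. The step drawn here, read from left to right, is a 1,3-dipolar cycloaddition of a nitrile oxide to a carbonyl group.

On the left, C3 carries an acetyl group and is joined by a triple bond to N8; N8 bears a positive formal charge and O1, bound to it, a negative one. The partner is a ketone: C5 carries a methoxymethyl group and an oxazole ring, and it is doubly bonded to O9. Two bonds form, C3-O9 and O1-C5. O9-C5 drops to a single bond, and C3-N8 is drawn as a double bond on the right. The product is a five-membered ring holding both oxygen atoms, with C5 as a stereocentre bearing O1 and O9.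

What remains open is a matter of numbers. How high is the climb to this saddle point? Does one saddle point have one height, or does the figure change with the kind of energy quoted and the level used?

Any figure needs its terms. The setting, unless another is named: electronic energy, ωB97M-V/def2-TZVP//B3LYP-D3(BJ)/def2-SVP, the gas phase, with a barrier measured from the separated molecules. In that setting the calculation places the saddle point at a 10.7 kcal/mol barrier above the separated molecules, in electronic energy at ωB97M-V/def2-TZVP//B3LYP-D3(BJ)/def2-SVP in the gas phase.

From the bare electronic energy the discussion can move one kind of energy at a time. Zero-point energy comes next, and the climb comes out as an 11.7 kcal/mol barrier above the separated molecules, in electronic energy with zero-point energy at ωB97M-V/def2-TZVP//B3LYP-D3(BJ)/def2-SVP in the gas phase. At B3LYP-D3(BJ)/def2-SVP in the gas phase, electronic energy with zero-point energy in place of electronic energy moves the barrier, counted from the separated molecules, by 1.0 kcal/mol: the two values count as about the same. Enthalpy is the following rung, where the saddle point stands at an 11.1 kcal/mol barrier above the separated molecules, in enthalpy at ωB97M-V/def2-TZVP//B3LYP-D3(BJ)/def2-SVP in the gas phase. At B3LYP-D3(BJ)/def2-SVP in the gas phase, enthalpy in place of electronic energy moves the barrier, counted from the separated molecules, by 0.4 kcal/mol: the two values count as about the same. For free energy, the calculation arrives at a 25.3 kcal/mol barrier above the separated molecules, in free energy (harmonic, 1 atm) at ωB97M-V/def2-TZVP//B3LYP-D3(BJ)/def2-SVP in the gas phase. At B3LYP-D3(BJ)/def2-SVP in the gas phase, free energy (harmonic, 1 atm) in place of electronic energy raises the barrier, counted from the separated molecules, by 14.6 kcal/mol. The treatment of the low modes is the next choice, and it yields a 26.0 kcal/mol barrier above the separated molecules, in free energy (low modes after Grimme, 1 atm) at ωB97M-V/def2-TZVP//B3LYP-D3(BJ)/def2-SVP in the gas phase. At B3LYP-D3(BJ)/def2-SVP in the gas phase, free energy (low modes after Grimme, 1 atm) in place of electronic energy raises the barrier, counted from the separated molecules, by 15.3 kcal/mol.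

The standard state of a free energy of dissolved species is the fixed reference concentration, the same for every species, at which that free energy is stated. The harmonic treatment on this reference gives a 23.4 kcal/mol barrier above the separated molecules, in free energy (harmonic, 1 M) at ωB97M-V/def2-TZVP//B3LYP-D3(BJ)/def2-SVP in the gas phase. At B3LYP-D3(BJ)/def2-SVP in the gas phase, free energy (harmonic, 1 M) in place of electronic energy raises the barrier, counted from the separated molecules, by 12.7 kcal/mol. The other treatment of the low modes gives a 24.1 kcal/mol barrier above the separated molecules, in free energy (low modes after Grimme, 1 M) at ωB97M-V/def2-TZVP//B3LYP-D3(BJ)/def2-SVP in the gas phase. At B3LYP-D3(BJ)/def2-SVP in the gas phase, free energy (low modes after Grimme, 1 M) in place of electronic energy raises the barrier, counted from the separated molecules, by 13.4 kcal/mol.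

The geometries can stay as they are while the method that prices them changes. What happens to the barrier then? With the saddle point and the minima on both sides kept as optimised at B3LYP-D3(BJ)/def2-SVP, the barrier in electronic energy above the separated molecules in the gas phase comes to 6.9 kcal/mol at B3LYP-D3(BJ)/def2-SVP, 12.9 kcal/mol at B3LYP/6-31G(d), 8.1 kcal/mol at PBE0-D3(BJ)/def2-SVP and 10.7 kcal/mol at ωB97M-V/def2-TZVP. Two of these can be set beside the level of the geometries. Set against B3LYP-D3(BJ)/def2-SVP, B3LYP/6-31G(d)//B3LYP-D3(BJ)/def2-SVP raises the barrier, counted from the separated molecules, by 6.0 kcal/mol; both barriers are in electronic energy in the gas phase. Set against B3LYP-D3(BJ)/def2-SVP, PBE0-D3(BJ)/def2-SVP//B3LYP-D3(BJ)/def2-SVP raises the barrier, counted from the separated molecules, by 1.2 kcal/mol; both barriers are in electronic energy in the gas phase.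

There remains the product at the end of the path. The step has a reaction energy of -29.1 kcal/mol between the minima at the two ends of the path, in electronic energy at ωB97M-V/def2-TZVP//B3LYP-D3(BJ)/def2-SVP in the gas phase. The same path shows a reaction energy of -18.1 kcal/mol between the minima at the two ends of the path, in electronic energy at B3LYP-D3(BJ)/def2-SVP in the gas phase.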